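`s1ccc(c1)C([C:1](Cc1ccccc1)=[CH2:8])=O.[CH:2]1CCCCC1`

The bond to be made is C8-C2 and the bond to be changed is C8-C1, as drawn here: `s1ccc(c1)C([C:1](Cc1ccccc1)=[CH2:8])=O.[CH:2]1CCCCC1>>c1cccc(C[C:1]([CH2:8][CH:2]2CCCCC2)C(c2ccsc2)=O)c1`. C8-C2 is the new bond, joining the methylene carbon C8 of the substrate to C2, the radical carbon of the cyclohexyl radical. C8-C1, drawn double in the substrate, drops to a single bond in the product. No bond is drawn as breaking.

The drawing shows an addition of a carbon radical to the methylene carbon of an alkene that bears a carbonyl group.

What sits on the reacting atoms? C8 carries two hydrogens and is otherwise bonded only to C1. C1 carries a benzyl group and the carbonyl carbon. The ring on that carbonyl carbon has five members, one of them sulfur. In the product as drawn, C1 bears the unpaired electron.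

What happens to the alkene bond, and how far apart are the two carbons at the saddle point? The reactant has C8-C1 at 1.33 Å at the path's start. The transition state has C8-C2 at 2.35 Å in the transition structure, beside C8-C1 at 1.35 Å at the saddle point. The product has a C8-C2 distance of 1.55 Å at the end of the path, beside a C8-C1 length of 1.49 Å at the path's product end.

Now the energies: the scale is gas-phase electronic energy, from the complex of both partners. The origin of the structures and energies is a neural network potential, OrbMol v2.

How high is the climb to that transition state? This addition has a barrier that comes to 4.1 kcal/mol. The start is one located arrangement of the partners, in one conformer, which need not be the lowest.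

And where do the two sides stand against each other? The step has a reaction energy of -28.0 kcal/mol between the minima at either end. The potential imitates ωB97M-V/def2-TZVPD.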